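`[C:3](=[O:1])(C)[NH:5][c:4]1cccc(-c2cc3[nH]cnc3c(Nc3ccc(cc3)C(N3CCOCC3)=O)n2)c1C`
`c1nc2n(ccc(Oc3ncnc4CNCc43)c2)c1[C:7]([NH:8][c:10]1cc(on1)C(C)(C)C)=[O:9]`

The bond that turns joins a carbonyl carbon to an amide nitrogen, as C3-N5 in `[C:3](=[O:1])(C)[NH:5][c:4]1cccc(-c2cc3[nH]cnc3c(Nc3ccc(cc3)C(N3CCOCC3)=O)n2)c1C`, molecule A, and as C7-N8 in `c1nc2n(ccc(Oc3ncnc4CNCc43)c2)c1[C:7]([NH:8][c:10]1cc(on1)C(C)(C)C)=[O:9]`, molecule B. Each shows a rotation about the carbon-nitrogen bond of an N-aryl amide. At both axes the nitrogen holds one hydrogen, H5 or H8, together with an aromatic ring carbon, and the carbonyl carbon holds its oxygen, O1 or O9. The drawings part at the remaining substituents. C3 carries a methyl group, whereas C7 carries an imidazopyridine ring system; C4 belongs to a benzene ring and stands beside a methyl-bearing ring carbon, whereas C10 belongs to an isoxazole ring and stands beside the ring nitrogen. The neural network potential OrbMol v2 provided both geometries and energies. At the start C4 of molecule A stands on the side of O1, and at the end H5 does. C3-N5 of molecule A is 1.37 Å at the start, 1.46 Å at the saddle and 1.37 Å at the end. The side of O9 of molecule B is held by C10 at the start and by H8 at the end. C7-N8 of molecule B moves from 1.37 Å through 1.45 Å in the transition structure to 1.38 Å. The group joined through C10-N8 of molecule B turns as well. Gas-phase electronic energy is meant, counted from the starting form. The computation finds a 17.5 kcal/mol barrier for molecule A and a 12.4 kcal/mol barrier for molecule B. Each barrier comes from one starting conformer only. The step of molecule A ends 1.7 kcal/mol above its start. The potential was trained to match ωB97M-V/def2-TZVPD. The step of molecule B ends 3.9 kcal/mol above its start. One way over the top was located per molecule, and more may exist. Set side by side, the two saddle points belong to axes with the same kinds of atoms at the bond and different groups on the carbonyl carbon and the nitrogen. Molecule B passes over a barrier 5.1 kcal/mol lower than that of molecule A. Molecule A ends in a morpholine amide on a second benzene ring, and molecule B bears a tert-butyl group on its isoxazole and, through an ether oxygen, a pyrimidine ring fused to a saturated nitrogen ring. The molecules differ in more than the groups beside the axis.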